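`O=C1C[NH:9][CH2:6][NH:8][C:2]1=O`

The ring of four reacting atoms at the saddle point, N9, C2, N8 and C6, belongs to the reaction `O=C1C[NH:9][CH2:6][NH:8][C:2]1=O>>[NH:8]=[CH2:6].O=C1C[NH:9][C:2]1=O`. The class of this step gathers steps that start from one molecule, drawn from a public data set and recomputed at one level, in each of which, as here, a carbon-nitrogen bond forms, two carbon-nitrogen bonds break and a carbon-nitrogen single bond becomes a double bond. The sorting looks at the changing bonds and at which of them share an atom, at nothing beyond in the molecule; the members hold up to 10 non-hydrogen atoms. The reactant `O=C1C[NH:9][CH2:6][NH:8][C:2]1=O` is a six-membered ring of four carbons and two nitrogens. Two carbonyl carbons are bonded to each other in it, and one of them, C2, carries N8 as its ring neighbour. N8 and N9 each bear one hydrogen and are linked through the methylene carbon C6, which bears two hydrogens. The second neighbour of N9 is a ring methylene group, which joins it to the other carbonyl carbon. N9 and C2 stand opposite each other in this ring, three bonds apart by either path, with no bond between them as drawn. In the step, N8-C2 breaks and C6-N9 breaks. N9-C2 forms, and C6-N8 rises to a double bond. C6 and N8 make up the imine `[CH2:6]=[NH:8]`, a separate molecule in which C6 bears two hydrogens and N8 one. The other product, `O=C1C[NH:9][C:2]1=O`, is a four-membered ring of three carbons and one nitrogen, closed by the new bond from N9 to the carbonyl carbon C2. C2 now bears its oxygen, the neighbouring carbonyl carbon and N9. N9 now bears C2, the ring methylene group and its hydrogen. The two barriers are taken from the minimum at the reactant end of the path; one level serves throughout, B3LYP-D3(BJ)/def2-SVP, for geometries and harmonic frequencies too; free energies are for an ideal gas at 1 atm, 298.15 K; in this class one molecule passes through the saddle point. Zero-point energy, thermal enthalpy and entropy all change on the way up; the first two changes, and minus the temperature times the third, make the electronic barrier a free energy of activation. This step's barrier goes from 75.8 kcal/mol in electronic energy to 72.0 kcal/mol in free energy: by -3.8 kcal/mol. By itself the entropy term is -0.4 kcal/mol: on one molecule's way to the saddle point, translation and nearly all rotation stay as they were. Counted over 156 of the class's steps, the correction has a median of -1.9 kcal/mol; the middle four fifths reach from -3.6 kcal/mol to -0.6 kcal/mol; the step told here lies under that range. On a further step of the class take 1.9 kcal/mol off the electronic barrier and keep a margin of 1.7 kcal/mol: that held in at least four of five counted steps. On this step the rule predicts 73.9 kcal/mol, the calculation finds 72.0 kcal/mol, 1.9 kcal/mol away, outside the margin.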